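`[CH2:2]=[NH+:5][CH2-:3].C1COC(C[C:7]#[CH:4])O1`

The ring in which the bonds change holds five atoms, C2, N5 and C3 from one molecule and C4 and C7 from the other: `[CH2:2]=[NH+:5][CH2-:3].C1COC(C[C:7]#[CH:4])O1>>C1COC(C[C:7]2=[CH:4][CH2:2][NH:5][CH2:3]2)O1`. The three-atom partner is a short open chain. C2 is a methylene carbon double-bonded to N5, which carries one hydrogen and a formal positive charge, and C3 is a methylene carbon with a formal negative charge. The other partner has a carbon-carbon triple bond at the end of a chain, between C4, which carries one hydrogen, and C7. A methylene group joins C7 to the ring carbon that stands between two oxygens. That ring has five members, three carbons and two oxygens. In the reaction, the end carbons of the three-atom chain attach to the two carbons of the triple bond: C2-C4 forms as a new bond, and C3-C7 forms in the same step. C2-N5 drops to a single bond, and C4-C7 becomes a double bond. The product has a new five-membered ring containing one nitrogen and one carbon-carbon double bond. N5 is now neutral and keeps its hydrogen, while C4 and C7 are the ends of the double bond, C4 with its hydrogen and C7 with the side chain.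

For this reaction's class there is a card (a summary in numbers, counted over reactions of one class), made from 39 reactions that we computed ourselves; as drawn, each is a 1,3-dipolar cycloaddition of an azomethine ylide to an alkyne; without exception they pair an azomethine ylide with a terminal alkyne; of each the card counts the path that bonds the substituted carbon of the alkyne to an unsubstituted carbon end of the dipole; each holds 7 to 11 non-hydrogen atoms in all. A barrier counts from the separated molecules; all energies are electronic, at ωB97M-V/def2-TZVP//B3LYP-D3(BJ)/def2-SVP in the gas phase. With -0.1 kcal/mol as their median, eight of ten of the card's barriers fall between -2.4 kcal/mol and 1.9 kcal/mol; where a barrier bears a minus sign the saddle point lies below the separated molecules. The card checks itself: one member is left out and estimated by the median of the rest, and so each in turn; the mean miss is 1.7 kcal/mol, and for 69% of the members the estimate comes within two kcal/mol. Left out in its turn, this reaction is given -0.2 kcal/mol. Calculated, this reaction's barrier is 1.8 kcal/mol. Against the card's middle eight tenths this barrier lies at the span's upper edge, within 0.1 kcal/mol of that end. The estimate stands 2.0 kcal/mol too low, which is about as large as the 1.7 kcal/mol that the card errs by on the mean. The two forming bonds go by length on the card: the shorter of each reaction with the shorter ones, the longer with the longer; at the saddle point, one forming bond spans 2.39 Å to 2.53 Å (C2-C4, set beside the card's shorter ones; the two are equally long here) over the card's middle eight tenths, is estimated at 2.51 Å and calculated at 2.51 Å; the other forming bond spans 2.51 Å to 2.66 Å (C3-C7, set beside the card's longer ones) over the card's middle eight tenths, is estimated at 2.55 Å and calculated at 2.51 Å.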